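`C/[N+:5]([CH2-:8])=[CH:4]/C.CC[C:3]#[C:9]C`

Notes to self on this step. Two bonds to make, C4-C3 and C8-C9, in `C/[N+:5]([CH2-:8])=[CH:4]/C.CC[C:3]#[C:9]C>>CC[C:3]1=[C:9](C)[CH2:8][N:5](C)[C@@H:4]1C`. Of the bonds already present, C4-N5 drops to a single bond, and C3-C9, drawn triple on the left, is drawn double on the right. No bond is broken as drawn.

Now the structures, one at a time. The azomethine ylide is `C/[N+:5]([CH2-:8])=[CH:4]/C`. N5 carries a methyl group and the formal plus charge. C8 is a methylene end with the formal minus charge. C4 is double bonded to N5 and bears one hydrogen and a methyl group. The alkyne is `CC[C:3]#[C:9]C`, where C3 bears an ethyl group and C9 a methyl group. Reading the labels across, C4 is joined to C3 and C8 to C9, and the two partners become `CC[C:3]1=[C:9](C)[CH2:8][N:5](C)[C@@H:4]1C`. That molecule has a ring of five atoms, running C3, C9, C8, N5, C4, with its double bond between C3 and C9. N5 keeps its methyl group and has no formal charge left, and C4 is drawn as a stereocentre.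

The step drawn here, read from left to right, is a 1,3-dipolar cycloaddition of an azomethine ylide to an alkyne.

Conventions for everything below, so I don't have to look them up again. Here the level is B3LYP-D3(BJ)/def2-SVP in the gas phase, energies are told in electronic energy and a barrier is measured from the complex of the two partners, save where something else is named. Also, the bond orders are of Wiberg's kind, in the IAO basis.

Now along the path, from the two partners toward the ring. Where does the transition state lie? The transition state lies at 31% of the stretch of the path in which the bonds change. And how high is it? The climb comes out as a barrier of 7.8 kcal/mol at B3LYP-D3(BJ)/def2-SVP in the gas phase, in electronic energy, above the complex of the two partners. Beside it stands a barrier of 9.3 kcal/mol at ωB97M-V/def2-TZVP//B3LYP-D3(BJ)/def2-SVP in the gas phase, in electronic energy, above the complex of the two partners.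

How far have the two new bonds come at that saddle point? The two forming bonds have made 22% of their change in bond order at the transition state, on average: by that measure (under 40% early, over 60% late) it is early; where it lies on the way, in per cent of the stretch, is another measure. And which of C8-C9 and C4-C3 has come further there? At the transition state, C8-C9 and C4-C3 are about equally far along.

The atoms to watch from here on are C4 and C3 on one side, C8 and C9 on the other. The point at 51% of the stretch of the path in which the bonds change has an electronic energy at B3LYP-D3(BJ)/def2-SVP in the gas phase of 2.1 kcal/mol above the complex of the two partners, with 2.21 Å for C4-C3 (bond order 0.47), 2.20 Å for C8-C9 (0.50).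

Do C4-C3 and C8-C9 change together or one after the other? Along the path C8-C9 and C4-C3 change together. Bond by bond, C4-C3 reaches half of its change at 53% of the stretch of the path in which the bonds change, and C8-C9 reaches half of its change at 52% of that stretch. Along the path the bonds change in one stage.

Same four atoms again, C4 and C3, C8 and C9: the point at 98% of the stretch of the path in which the bonds change has an electronic energy at B3LYP-D3(BJ)/def2-SVP in the gas phase of 52.9 kcal/mol below the complex of the two partners, with 1.64 Å for C4-C3 (bond order 0.93), 1.60 Å for C8-C9 (0.95). At 98% of that stretch the path is not yet at its end: the energy there lies 19.7 kcal/mol above the minimum at the product end of the path. For the step as a whole the calculation gives a reaction energy of -72.6 kcal/mol at B3LYP-D3(BJ)/def2-SVP in the gas phase, in electronic energy, between the minima at the two ends of the path.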